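Let us stand at the reactant end of the path, with both partners on the board exactly as drawn: `CC(=O)/[CH:8]=[N+:5](\C)[CH2-:3].C/[CH:4]=[CH:1]/[N+](=O)[O-]>>CC(=O)[C@H:8]1[N:5](C)[CH2:3][C@@H:4](C)[C@@H:1]1[N+](=O)[O-]`.

As drawn, from left to right, this step is a 1,3-dipolar cycloaddition of an azomethine ylide to an alkene.

Take the left partner, `[CH2-:3]/[N+:5](C)=[CH:8]/C(C)=O`, atom by atom. C8 carries an acetyl group and a hydrogen and is double-bonded to N5. N5 carries a methyl group and a formal positive charge. C3 is a methylene end with a formal negative charge, joined to N5 by a single bond. Now the right partner, `C/[CH:4]=[CH:1]/[N+](=O)[O-]`. C1 and C4 are joined by a double bond; C1 carries the nitro group and C4 carries a methyl group.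

On the other side of the arrow stands `CC(=O)[C@@H:8]1[C@@H:1]([N+](=O)[O-])[C@H:4](C)[CH2:3][N:5]1C`, and there we count a five-membered ring with one nitrogen in it. Reading the labels across the arrow, we see that two bonds form: C8-C1 and C3-C4. C1-C4 and N5-C8 each drop to a single bond. The acetyl group stays on C8, the nitro group on C1, and the methyl groups on C4 and N5. The path we follow has the exo shape, with the nitro group as the reference group, and it is s-cis at the carbonyl group on C8.

That leaves us with open matters: where the transition state lies, how high it stands, and how the two new bonds share out their change.

We need our terms on the board: the level is B3LYP-D3(BJ)/def2-SVP in the gas phase, the energies are given in electronic energy and a barrier is counted from the complex of the two partners, unless something else is named, and bond orders are Wiberg bond orders in the IAO basis.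

We put our eyes on C8-C1 and C3-C4: 2% into the stretch of the path in which the bonds change, the electronic energy at B3LYP-D3(BJ)/def2-SVP in the gas phase stands at 0.6 kcal/mol above the complex of the two partners; C8-C1 is 2.81 Å long (bond order 0.07), C3-C4 is 2.62 Å long (0.13).

Where does the transition state lie? The transition state is reached at 20% of the stretch of the path in which the bonds change.

How high does it stand? The calculation gives a barrier of 1.6 kcal/mol in electronic energy above the complex of the two partners at B3LYP-D3(BJ)/def2-SVP in the gas phase. Right beside it we write a barrier of 3.7 kcal/mol in electronic energy above the complex of the two partners at ωB97M-V/def2-TZVP//B3LYP-D3(BJ)/def2-SVP in the gas phase.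

How far have the two forming bonds come at the transition state? Early or late is judged here by the bond orders: on average the two forming bonds have come 18% of their way at the transition state (early under 40%, late over 60%), which makes it early; the place on the way, in per cent of the stretch, is a second measure.

And do C8-C1 and C3-C4 change together or one after the other? Along the path C8-C1 lags behind C3-C4.

At which places on the stretch does each of them reach its midway mark? C3-C4 is half changed at 33% of the stretch of the path in which the bonds change, and C8-C1 is half changed at 69% of that stretch.

We turn once more to C8-C1 and C3-C4: 98% into the stretch of the path in which the bonds change, the electronic energy at B3LYP-D3(BJ)/def2-SVP in the gas phase stands at 31.1 kcal/mol below the complex of the two partners; C8-C1 is 1.68 Å long (bond order 0.86), C3-C4 is 1.56 Å long (0.96).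

The point at 98% of that stretch is not the path's end: its energy stands 7.4 kcal/mol above the minimum at the product end of the path. The step has a reaction energy of -38.5 kcal/mol in electronic energy between the minima at the two ends of the path at B3LYP-D3(BJ)/def2-SVP in the gas phase. For steps of this kind the more reliable ωB97M-V/def2-TZVP puts the reaction energy about 9 kcal/mol lower than B3LYP-D3(BJ)/def2-SVP does, which would make it about -48 kcal/mol for this step.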